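`CC(C)(C)[CH2:9][S:3][S@@:1](C)=[O:2]`

Notes to self, starting from the drawing: a tert-butyl group sits on C9 and a methyl group sits on S1, each right at a reacting atom, in `CC(C)(C)[CH2:9][S:3][S@@:1](C)=[O:2]>>C[S:1][OH:2].CC(C)(C)[CH:9]=[S:3]`. The step drawn here, read from left to right, is a syn elimination of a thiosulfinate over five centres, giving a thiocarbonyl compound and a sulfenic acid. Left side: one molecule, the thiosulfinate `C[S@@:1](=[O:2])[S:3][CH2:9]C(C)(C)C`. Its chain runs C9, S3, S1, O2. C9 is a methylene carbon with H9 as one of its two hydrogens, and S1 is a stereocentre, drawn with O2 as its doubly bonded oxygen. Right side: two molecules. The sulfenic acid `C[S:1][OH:2]` has a methyl group on S1 and a hydroxyl group made up of O2 and the former H9. The thiocarbonyl compound `CC(C)(C)[CH:9]=[S:3]` has the tert-butyl group and one hydrogen on C9. H9 passes from C9 to O2: H9-O2 is the new bond, and H9-C9 is gone, as is S3-S1. C9-S3 rises to a double bond, and S1-O2 drops to a single bond. One set of geometries, optimised at B3LYP-D3(BJ)/def2-SVP, serves both levels; the energies are electronic, in the gas phase; each reaction energy is taken between the separate, relaxed molecules of the two sides. From B3LYP-D3(BJ)/def2-SVP to ωB97M-V/def2-TZVP this step's reaction energy goes from 17.3 kcal/mol to 20.4 kcal/mol: the reaction energy shifts by +3.1 kcal/mol. For this class (83 counted steps), the shift has a median of +4.9 kcal/mol, eight of ten from +2.8 kcal/mol to +6.3 kcal/mol; among those counted, this step lies inside that span. For a further step of this class, add 4.9 kcal/mol to the value at B3LYP-D3(BJ)/def2-SVP, and the result estimates that step's reaction energy at ωB97M-V/def2-TZVP, usually to within 2.1 kcal/mol, that span's farthest reach from its median; it is the shift's spread that the margin measures: how near either level comes to the true value is another matter. On this step: 17.3 kcal/mol plus 4.9 kcal/mol gives 22.2 kcal/mol; at ωB97M-V/def2-TZVP the calculation gives 20.4 kcal/mol, a gap of 1.8 kcal/mol, inside the margin.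

How often such an estimate holds was counted on some computed cases of the class; for further cases it may hold less often.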